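`C[c:6]1[n:3][cH:1][cH:9][n:2][n:5]1.COC(=O)[C:8](OC(C)=O)=[CH2:10]>>COC(=O)[C@:8]1(OC(C)=O)[C@:6]2(C)[N:3]=[CH:1][C@@H:9]([N:2]=[N:5]2)[CH2:10]1`

`C[c:6]1[n:3][cH:1][cH:9][n:2][n:5]1.COC(=O)[C:8](SC)=[CH2:10]>>COC(=O)[C@:8]1(SC)[C@:6]2(C)[N:3]=[CH:1][C@@H:9]([N:2]=[N:5]2)[CH2:10]1`

Taken from left to right as drawn, each of the two reactions is a Diels-Alder reaction of an azine with an alkene or allene.

Both reactions have the same ring on the left-hand side, a six-membered ring of C6, N3, C1, C9, N2 and N5 with a methyl group on C6, and beside it an alkene, C8-C10, whose C10 is a methylene end and whose C8 bears a methyl ester group. The right-hand side of the acetoxy member and of the methylthio member is in each case one bicyclic molecule. Two new bonds stand there, C6-C8 and C9-C10, and they join the two molecules of the left-hand side at both ends of the alkene. C6 and C9 are bridgeheads on the right-hand side, linked by three bridges of two atoms each: N5 and N2, N3 and C1, C8 and C10. No pair of bonded atoms comes apart. C8-C10 drops to a single bond, and so do C6-N5, C6-N3, N2-C9 and C1-C9. N5-N2 and N3-C1 each rise to a double bond. The one group that is changed stands on C8. In the acetoxy member it is the acetoxy group, bonded to C8 through oxygen; in the methylthio member it is the methylthio group, bonded to C8 through sulfur. On the left-hand side the group sits on an alkene carbon that takes part in a new bond; on the right-hand side it sits on the same atom, now a bridge atom, next to the bridgehead C6.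

For both members the reaction energy is taken between the separate, relaxed molecules of the two sides, right-hand side less left-hand side; the reaction energies compared are electronic ones, for the gas phase; the structures of reactants and products were optimised once, at B3LYP-D3(BJ)/def2-SVP, and both levels use them; two reaction energies within 1.0 kcal/mol of each other are too close to call; otherwise the more negative one is named as the lower.

The reaction energies at B3LYP-D3(BJ)/def2-SVP are -14.2 kcal/mol (the acetoxy member) and -9.7 kcal/mol (the methylthio member): a difference of 4.5 kcal/mol, and the acetoxy member lies lower.

For the reaction energy at B3LYP-D3(BJ)/def2-TZVP the calculation returns -6.9 kcal/mol for the acetoxy member and -1.8 kcal/mol for the methylthio member: the acetoxy member is lower in reaction energy by 5.1 kcal/mol.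

Run the methylthio member's reaction forwards and the acetoxy member's backwards, on paper: the energy of that exchange is the methylthio member's reaction energy less the acetoxy member's.

On going from B3LYP-D3(BJ)/def2-SVP to B3LYP-D3(BJ)/def2-TZVP the reaction energy of the acetoxy member shifts by +7.3 kcal/mol, the one of the methylthio member by +7.9 kcal/mol; the difference reads +4.5 kcal/mol at B3LYP-D3(BJ)/def2-SVP and +5.1 kcal/mol at B3LYP-D3(BJ)/def2-TZVP and so changes by 0.6 kcal/mol.

In this class, where 319 pairs of 277 reactions are counted, 0.6 kcal/mol is the median size of a difference's change, 5.9 kcal/mol that of a reaction energy's shift; in eight pairs out of ten the change is 1.2 kcal/mol or less; of 233 pairs with a lower member at B3LYP-D3(BJ)/def2-SVP, that member is still the lower at B3LYP-D3(BJ)/def2-TZVP in 206, the other one in none, and the call is too close in 27; this pair was itself counted for the class.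

For one more pair from the class, the difference at B3LYP-D3(BJ)/def2-SVP serves as the estimate at B3LYP-D3(BJ)/def2-TZVP, to within 1.2 kcal/mol eight times out of ten; of the 233 ranked pairs the ranking survives in 206; one reaction energy alone shifts by 5.9 kcal/mol in the median, at least double the 0.6 kcal/mol of a difference; the counts compare one setting with the other and give no verdict on either level.

For this pair the rule is off by 0.6 kcal/mol, a miss within the 1.2 kcal/mol that covers eight pairs in ten; the acetoxy member stays the lower member, at B3LYP-D3(BJ)/def2-SVP and at B3LYP-D3(BJ)/def2-TZVP.

How often such an estimate holds was counted on some computed cases of the class; for further cases it may hold less often.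

For steps of this kind the more reliable ωB97M-V/def2-TZVP puts the reaction energy about 10 kcal/mol lower than B3LYP-D3(BJ)/def2-TZVP does.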